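Two bonds have to be made in `C[O:2][C:6][O:5]C.O=C1OC[CH:4]=[CH:3]1>>C[O:2][C@@:6]1([O:5]C)[C@H:3]2C(=O)OC[C@@H:4]12`: C6-C3 and C6-C4 form, no bond breaks, and C3-C4 drops to a single bond. One partner, `C[O:2][C:6][O:5]C`, is dimethoxycarbene: C6 carries two substituents, the oxygens O2 and O5, and no hydrogen, and each of those oxygens bears a methyl group. The other partner, `O=C1[CH:3]=[CH:4]CO1`, is a butenolide, a five-membered lactone ring with one carbon-carbon double bond, between C3 and C4. C3 is attached to the carbonyl carbon of the ester group. C4 is attached to the ring methylene, whose other neighbour is the ring oxygen. Each of C3 and C4 carries one hydrogen. The two alkene carbons are therefore different as drawn, and so are the two new bonds: C6-C3 forms at the carbon next to the carbonyl group, C6-C4 at the carbon next to the methylene. C6 ends up joined to both C3 and C4, so a three-membered ring closes in `COC1(OC)[C@@H]2COC(=O)[C@@H]21`, and that ring shares C3-C4 with the five-membered lactone ring. C6 then has four neighbours: O2, O5, C3 and C4. Both methoxy groups stay in place on it, and C3 and C4 each keep their hydrogen and acquire C6 as a new neighbour. The ester group, the ring methylene and the two methyl groups stand outside the bonds that change. Every atom of the two partners reappears in the product, so the step is an addition with nothing lost.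

No structure was relaxed in a solvent: each number there rests on single points at the gas-phase geometries and is set against the gas phase; energies are electronic, at B3LYP-D3(BJ)/def2-SVP, the barrier counted from the complex of the two partners; 0.5 kcal/mol or less counts as about the same. The calculation finds a barrier of 12.8 kcal/mol in the gas phase. In the conductor-like model acetonitrile lowers the barrier by 1.8 kcal/mol and toluene lowers it by 0.9 kcal/mol. In SMD acetonitrile lowers the barrier by 1.5 kcal/mol and toluene lowers it by 1.3 kcal/mol. The conductor-like model and SMD lie within 0.5 kcal/mol of each other in the barrier, for each solvent. C6 is the one atom that stands in both new bonds. Charges are IAO charges. The labelled atoms are C6 of the carbene with its oxygens O2 and O5, and the alkene carbons C3 and C4 of the lactone ring; at them C6-C3 and C6-C4 form and C3-C4 drops to a single bond. At the transition state the labelled atoms bear 0.24 e more charge, signs aside, than at the reactant end of the path. Take 100 steps computed alike whose labelled atoms bear over 0.10 e more charge, signs aside, at the transition state: acetonitrile in the conductor-like model lowers the barrier in 62 of them, leaves it about the same in 21 and raises it in 17; this step is among the 62 with the lower barrier; in SMD acetonitrile lowers this step's barrier.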